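Before asking what changes, it pays to be sure what is there. The first structure is `[H]/N=C/C(C)(C)CNN`, an acyclic molecule. At one terminus sits a carbon-nitrogen double bond whose nitrogen bears one hydrogen and whose carbon bears one hydrogen as well. That carbon is bonded to a carbon with two methyl groups, which in turn is bonded to a methylene group. The methylene group is bonded to a nitrogen with one hydrogen, and this nitrogen to a terminal amino group. With labels it is written `[H]/[N:6]=[CH:2]/[C:3](C)(C)[CH2:7][NH:4][NH2:11]`.

Labels run through the whole chain; which of several like atoms carries a label into the next step is our convention and no finding. From the first structure to the last, by the labels: N6-H4 and C2-H11 are there at the end and were not at the start; H4-N4 and N11-H11 were there at the start and are not at the end; C3-C7 breaks and forms again on the way.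

What has to be known to judge such a road? Which bonds change in each step, what molecules stand on each side, how far has each bond come at each saddle point, and how high does each saddle point lie?

The bonds come up for questioning at the start. In step 1 N6-H4 forms and H4-N4 and C3-C7 break. Which atoms take part? N6, C2, C3, C7, N4 and H4 form a ring of six atoms at the saddle point. C3-C7 breaks, and the product side is two molecules, `CC(C)=CN` and `[CH2:7]=[N:4][NH2:11]`. Nothing is added and nothing is removed: between them the two molecules have every atom of the reactant. What can be read off each? In `C[C:3](C)=[CH:2][NH2:6]` N6 carries two hydrogens, one of them the former H4. N6-C2 drops to a single bond and C3-C2 rises to a double bond. C3 keeps its two methyl groups. In `[NH2:11][N:4]=[CH2:7]` N4 bears no hydrogen, and its neighbour N11 is an amino nitrogen. C7-N4 rises to a double bond.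

How high is the barrier between these two sides? An answer needs its terms set down. At B3LYP-D3/TZVP in the gas phase, all energies are electronic energies, without zero-point or thermal corrections; a barrier counts from the side before its step, each molecule optimised on its own. Bond orders and charges are ours, at B3LYP-D3(BJ)/def2-SVP on the RGD1 data set's geometries; the energies, at B3LYP-D3/TZVP, are the set's own; it tied each saddle point to its reaction by a trained classifier and reports no path followed from any of them at a DFT level. The calculation finds a barrier of 35.3 kcal/mol for step 1. Between the two sides stands a reaction energy of 9.7 kcal/mol for step 1.

Where does H4 stand between N6 and N4 in the picture at the top, and how long is the carbon-carbon bond that breaks? The optimised structure has lengths of 1.24 Å for N6-H4 and 1.34 Å for H4-N4 and 2.04 Å for C3-C7 at the saddle point of step 1. A second measure is needed beside the lengths: charges are IAO charges and bond orders are Wiberg bond orders in the IAO basis, at B3LYP-D3(BJ)/def2-SVP on the data set's geometries. On that measure the computed structure shows a bond order of 0.49 for N6-H4 at the saddle point of step 1, a bond order of 0.41 for H4-N4 and a bond order of 0.50 for C3-C7. The three bonds that change their order alone come out with a bond order of 1.39 for C7-N4, a bond order of 1.31 for C3-C2 and a bond order of 1.47 for N6-C2.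

The product side of the first step is reached. Two saddle points border this side; what does each ask for? From the products of step 1 the way back is lower than the way on: 25.5 kcal/mol back over step 1's saddle point, 34.2 kcal/mol on over step 2's.

The second step takes the two molecules as its reactants. What changes in it? In step 2 C2-H11 and C3-C7 form and N11-H11 breaks. The reacting atoms C2, C3, C7, N4, N11 and H11 form a ring of six atoms at the saddle point. C3-C7 forms, and the product side is one molecule, `[H]/N=N/CC(C)(C)CN`. With labels it is written `[H]/[N:11]=[N:4]/[CH2:7][C:3](C)(C)[CH2:2][NH2:6]`. What can be read off it? C2 carries two hydrogens, one of them the former H11, and the amino group of N6. C3-C2 drops to a single bond. C7-N4 drops to a single bond and N11-N4 rises to a double bond. N11 bears one hydrogen. The product is acyclic, with a nitrogen-nitrogen double bond at one terminus and an aminomethyl group at the opposite one.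

How high is the barrier here? The computed answer is a barrier of 34.2 kcal/mol for step 2. For the two sides of this step there is a reaction energy of -8.8 kcal/mol for step 2. The way back asks for a reverse barrier of 43.0 kcal/mol for step 2.

Which of the changing bonds has come how far? The optimised geometry has lengths of 1.52 Å for C2-H11 and 1.88 Å for C3-C7 and 1.17 Å for N11-H11 at the saddle point of step 2. In bond orders this picture has a bond order of 0.30 for C2-H11, a bond order of 0.60 for C3-C7 and a bond order of 0.62 for N11-H11. Beside them stand a bond order of 1.36 for N11-N4, a bond order of 1.34 for C7-N4 and a bond order of 1.24 for C3-C2.

The last side is reached, and the question turns to the two steps laid end to end. What may be said of them as a whole, and what may not? The numbers do not say that a molecule would take this road: the data set holds each step as an entry of its own, and the joining is ours: one entry's product side is the next entry's reactant side, and its energies in the two entries agree within 0.05 kcal/mol. How is a height built from what is known of each step? The products of step 1 lie 9.7 kcal/mol above the starting molecule; step 2's barrier is 34.2 kcal/mol; so its saddle point lies 43.9 kcal/mol above the starting molecule. Where is the top? The highest point of this chain is the saddle point of step 2, 43.9 kcal/mol above the starting molecule. Where does the last side lie? This chain ends about level with the starting molecule: the two differ by 0.9 kcal/mol. Is one step to be named above its neighbour? The largest barrier is step 1's, 35.3 kcal/mol; the largest rise, 43.9 kcal/mol, runs from the starting molecule to step 2's saddle point: judged by electronic energy, no step of this chain is called the slowest.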